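How far has each new carbon-carbon bond come when this step reaches its saddle point? On the board we have `O=[N+]([O-])/[CH:7]=[CH:9]/[CH:6]=[CH2:3].C[C:4](C)=[CH:8]C(=O)C(F)(F)F>>C[C:4]1(C)[CH2:3][CH:6]=[CH:9][C@@H:7]([N+](=O)[O-])[C@@H:8]1C(=O)C(F)(F)F`. As drawn, from left to right, this step is a Diels-Alder reaction. Partner A is `[CH2:3]=[CH:6]/[CH:9]=[CH:7]/[N+](=O)[O-]`, which bears C3, C6, C7 and C9, and partner B is `C[C:4](C)=[CH:8]C(=O)C(F)(F)F`, which bears C4 and C8.

Let us go through the drawing slowly. C3 is the methylene end of partner A, and C7, at its other end, carries the nitro group. On partner B, C4 carries two methyl groups and C8 carries the trifluoroacetyl group. C3-C4 forms and C7-C8 forms. The ring that closes has six carbons. C3-C6, C9-C7 and C4-C8 each drop to a single bond, and C6-C9 rises to a double bond.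

What do the two new bonds look like at the saddle point? The optimised structure has 2.10 Å for C3-C4 and 2.40 Å for C7-C8 at the transition state. To set those beside the finished ring, we look at the product end of the path, which has a C3-C4 distance of 1.56 Å at the product end of the path and a C7-C8 distance of 1.54 Å.

Now we need a word on our terms: the bond orders are of Wiberg's kind, in the IAO basis and the charges are IAO charges, at B3LYP-D3(BJ)/def2-SVP. Which of the two new bonds has come further? The calculation puts a bond order of 0.44 for C3-C4 at the transition state and a bond order of 0.28 for C7-C8. At the transition state, C7-C8 is less advanced than C3-C4. C3-C4 has covered 45% of the way to its product bond order at the transition state, and C7-C8 has covered 28% of the way to its product bond order. The two forming bonds have made 36% of their change in bond order on average.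

Where does this point lie between the two ends of the path? The saddle point is early. And how does the change run along the path? Along the path the bonds change in one stage. For the balance between the two bonds, we have a synchronicity of 0.77 at the transition state.

Next we turn to energies. Unless something else is named, an energy here is an electronic energy at ωB97M-V/def2-TZVP on geometries from B3LYP-D3(BJ)/def2-SVP in the gas phase and a barrier is counted from the separated molecules. Which pairing of frontier orbitals has the narrower gap? Here the gap from the HOMO of partner B to the LUMO of partner A at B3LYP-D3(BJ)/def2-SVP, 4.6 eV, is smaller than the gap from the HOMO of partner A to the LUMO of partner B at B3LYP-D3(BJ)/def2-SVP, 5.3 eV. And what does it cost to bend each partner into shape? We find that the electronic distortion energy of partner B at B3LYP-D3(BJ)/def2-SVP in the gas phase, 17.3 kcal/mol, is smaller than that of partner A, 20.8 kcal/mol. Against that cost stands an electronic interaction energy of -23.0 kcal/mol between the two distorted partners at the transition state at B3LYP-D3(BJ)/def2-SVP in the gas phase.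

How high is the saddle point, then? For the climb from the two partners we have a barrier of 22.4 kcal/mol at ωB97M-V/def2-TZVP//B3LYP-D3(BJ)/def2-SVP in the gas phase, in electronic energy, above the separated molecules. And where does the step end? The finished ring lies at a -42.4 kcal/mol reaction energy at ωB97M-V/def2-TZVP//B3LYP-D3(BJ)/def2-SVP in the gas phase, in electronic energy, between the separate, relaxed molecules of the two sides.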